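`CC(C)(C)/[CH:4]=[CH:9]/[CH2:1][N:6]=[N+:7]=[N-:3]>>CC(C)(C)[C@@H:4]([CH:9]=[CH2:1])[N:3]=[N+:7]=[N-:6]`

`Fc1cccc(/[CH:4]=[CH:9]/[CH2:1][N:6]=[N+:7]=[N-:3])c1>>Fc1cccc([C@@H:4]([N:3]=[N+:7]=[N-:6])[CH:9]=[CH2:1])c1`

As drawn, from left to right, either reaction is a [3,3]-sigmatropic shift of an allylic azide (Winstein rearrangement).

A single group separates the two structures: tert-butyl in the tert-butyl member, 3-fluorophenyl in the 3-fluorophenyl member. Each reactant is an allylic azide. A double bond joins C4 to C9, and C9 is joined to the methylene carbon C1. C1 carries the azide chain through N6; N7 stands in the middle of that chain with a positive formal charge, and N3 stands at its free end with a negative one. In both reactions N3-C4 forms and N6-C1 breaks. C1-C9 rises to a double bond and C9-C4 drops to a single bond. The group that is changed sits on C4, an atom that gains a bond to nitrogen. In the tert-butyl member C4 is bonded to a quaternary carbon bearing three methyl groups. In the 3-fluorophenyl member C4 is bonded to a benzene ring, and the fluorine stands further off, meta to that point of attachment. Each product is again an allylic azide: C4 now bears N3, a hydrogen, the changed group and C9, C9 and C1 form a terminal double bond, and N6 is the free end of the azide chain, with the negative formal charge. C4 is drawn as a stereocentre of one configuration.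

Every barrier below is an electronic energy in the gas phase; the two barriers have the same kind of zero: the reactant at its lowest located minimum; two barriers that lie 1.0 kcal/mol or less apart count as too close to call; each structure is the one optimised at B3LYP-D3(BJ)/def2-SVP, whatever the level of its energy. At M06-2X/def2-TZVP the calculation gives 26.9 kcal/mol for the tert-butyl member and 29.1 kcal/mol for the 3-fluorophenyl member; between the two lies a gap of 2.2 kcal/mol, the tert-butyl member being the lower. The barriers at ωB97M-V/def2-TZVP are 26.3 kcal/mol for the tert-butyl member and 28.1 kcal/mol for the 3-fluorophenyl member; the gap is 1.8 kcal/mol, and the lower barrier is the tert-butyl member's. With the change of level the tert-butyl member's barrier moves by -0.6 kcal/mol and the 3-fluorophenyl member's by -1.0 kcal/mol: the gap (the 3-fluorophenyl member's barrier less the tert-butyl member's) goes from +2.2 kcal/mol to +1.8 kcal/mol and so moves by 0.4 kcal/mol. Over 107 counted pairs, made of 83 reactions of this class, a gap moves by 0.3 kcal/mol in the median where a barrier moves by 0.9 kcal/mol (sizes alone), and by 0.4 kcal/mol or less in eight pairs of ten; 89 of the pairs have a gap that is called at M06-2X/def2-TZVP: at ωB97M-V/def2-TZVP the order is kept in 89 of these, turned round in none and too close to call in none; this pair is one of those counted. As for a further pair of this class, the gap at M06-2X/def2-TZVP stands for the gap at ωB97M-V/def2-TZVP, give or take 0.4 kcal/mol in eight cases of ten; a single barrier is another matter: its median move, 0.9 kcal/mol, is at least twice the gap's, 0.3 kcal/mol; none of these numbers says how accurate either level is. With 0.4 kcal/mol, the move of this pair's gap lies within the allowance of 0.4 kcal/mol; the pair's order holds: the tert-butyl member has the lower barrier at M06-2X/def2-TZVP and at ωB97M-V/def2-TZVP.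

How often such an estimate holds was counted on some computed cases of the class; for further cases it may hold less often.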